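Take `CC/[N:4]=[C:1](\c1ccco1)[N:9](C)[C:8](C)=O>>CC[N:4](/[C:1](c1ccco1)=[N:9]/C)[C:8](C)=O`: which bonds have to change here, and how high is the barrier?

Start with the bonds: C8-N4 has to be made and C8-N9 has to be broken. As drawn, from left to right, this step is a 1,3-shift of an acyl group between the two nitrogens of an amidine.

Let us read the reactant, `CC/[N:4]=[C:1](\c1ccco1)[N:9](C)[C:8](C)=O`, one reacting atom at a time. C1 is the carbon of the amidine, and it is the one atom between the two nitrogens. Besides N4 and N9, it carries a furan ring, joined through the ring carbon next to the ring oxygen. N4 is bonded to C1 by a double bond and carries an ethyl group. N9 is bonded to C1 by a single bond and carries two further groups, a methyl group and the acetyl group. The carbon of that acetyl group is C8, which bears a methyl group of its own, a carbonyl oxygen and the bond to N9. Neither nitrogen bears a hydrogen, and the molecule carries no formal charge.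

Now the product, `CC[N:4]([C:8](C)=O)/[C:1](=[N:9]/C)c1ccco1`. Its new bond is C8-N4, and C8 keeps its methyl group and its carbonyl oxygen. N4 now bears the ethyl group, the acetyl group and a single bond to C1, as C1-N4 drops to a single bond. N9-C1 rises to a double bond, and N9 keeps its methyl group as its one other substituent. C1 still carries the furan ring.

Electronic energies in the gas phase, barriers from the reactant at its lowest located minimum; both levels on geometries from B3LYP-D3(BJ)/def2-SVP. At M06-2X/def2-TZVP this step's barrier is 34.3 kcal/mol, at ωB97M-V/def2-TZVP 32.6 kcal/mol: a move by -1.7 kcal/mol. For that change the class's median is -1.8 kcal/mol over 30 steps computed alike; eight of ten lie between -2.0 kcal/mol and -1.3 kcal/mol; this step lies inside that span. What to allow for on a next step of this class computed alike: 0.5 kcal/mol around the barrier at M06-2X/def2-TZVP with the class's median added, as in eight of ten or more of these steps. On this step itself 34.3 kcal/mol with the median added gives 32.5 kcal/mol, 0.1 kcal/mol from the 32.6 kcal/mol at ωB97M-V/def2-TZVP: within that allowance.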